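Start with what you can read off the two partners. In `O=[N+]([O-])c1ccc([N:6]=[N+:2]=[N-:7])cc1` the azide nitrogen N6 sits directly on a benzene ring, and that ring carries a nitro group para to N6. N2 is the central nitrogen of the azide and N7 its terminal one. In `CS(=O)(=O)[C:8]#[N:5]` the nitrile carbon C8 bears a methylsulfonyl group, and N5 is the terminal atom of the nitrile. Now put the whole step on the board: `O=[N+]([O-])c1ccc([N:6]=[N+:2]=[N-:7])cc1.CS(=O)(=O)[C:8]#[N:5]>>CS(=O)(=O)[c:8]1[n:6](-c2ccc([N+](=O)[O-])cc2)[n:2][n:7][n:5]1`. The step drawn here, read from left to right, is a 1,3-dipolar cycloaddition of an organic azide to a nitrile. What has to happen? Two bonds form, N6-C8 and N7-N5, so the azide and the nitrile close into a ring. Count that ring in the product `CS(=O)(=O)c1nnnn1-c1ccc([N+](=O)[O-])cc1` and you find five atoms, four nitrogens and one carbon.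

So what does it cost to reach the saddle point of this step? Does that cost stay one number when you change the kind of energy? And when you change the level of theory?

Let us fix our terms. Unless something else is named, an energy here is an electronic energy at ωB97M-V/def2-TZVP on geometries from B3LYP-D3(BJ)/def2-SVP in the gas phase, and a barrier is counted from the separated molecules. On that footing the calculation arrives at an 18.1 kcal/mol barrier in electronic energy above the separated molecules at ωB97M-V/def2-TZVP//B3LYP-D3(BJ)/def2-SVP in the gas phase.

Now walk through the kinds of energy. Bring in the zero-point energy and you have a 19.0 kcal/mol barrier in electronic energy with zero-point energy above the separated molecules at ωB97M-V/def2-TZVP//B3LYP-D3(BJ)/def2-SVP in the gas phase. Going from electronic energy to electronic energy with zero-point energy at B3LYP-D3(BJ)/def2-SVP in the gas phase moves the barrier, counted from the separated molecules, by 0.9 kcal/mol, which counts as about the same.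

What is an enthalpy of activation? It is the heat taken up at constant pressure in going from the reactants to the transition state. For this step the computed figure is an 18.5 kcal/mol barrier in enthalpy above the separated molecules at ωB97M-V/def2-TZVP//B3LYP-D3(BJ)/def2-SVP in the gas phase. Going from electronic energy to enthalpy at B3LYP-D3(BJ)/def2-SVP in the gas phase moves the barrier, counted from the separated molecules, by 0.4 kcal/mol, which counts as about the same.

And free energy? Here you meet a 32.0 kcal/mol barrier in free energy (harmonic, 1 atm) above the separated molecules at ωB97M-V/def2-TZVP//B3LYP-D3(BJ)/def2-SVP in the gas phase. Going from electronic energy to free energy (harmonic, 1 atm) at B3LYP-D3(BJ)/def2-SVP in the gas phase raises the barrier, counted from the separated molecules, by 13.9 kcal/mol.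

Change the treatment of the low modes, and the calculation gives a 33.2 kcal/mol barrier in free energy (low modes after Grimme, 1 atm) above the separated molecules at ωB97M-V/def2-TZVP//B3LYP-D3(BJ)/def2-SVP in the gas phase. Going from electronic energy to free energy (low modes after Grimme, 1 atm) at B3LYP-D3(BJ)/def2-SVP in the gas phase raises the barrier, counted from the separated molecules, by 15.1 kcal/mol.

What about the standard state? Change that alone and you reach a 30.1 kcal/mol barrier in free energy (harmonic, 1 M) above the separated molecules at ωB97M-V/def2-TZVP//B3LYP-D3(BJ)/def2-SVP in the gas phase. Change both and you arrive at a 31.3 kcal/mol barrier in free energy (low modes after Grimme, 1 M) above the separated molecules at ωB97M-V/def2-TZVP//B3LYP-D3(BJ)/def2-SVP in the gas phase. Going from electronic energy to free energy (low modes after Grimme, 1 M) at B3LYP-D3(BJ)/def2-SVP in the gas phase raises the barrier, counted from the separated molecules, by 13.2 kcal/mol.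

Next, keep the geometries and change the level. The barrier in electronic energy above the separated molecules in the gas phase, always with the saddle point and the minima on both sides as optimised at B3LYP-D3(BJ)/def2-SVP, comes to 10.2 kcal/mol at B3LYP-D3(BJ)/def2-SVP, 16.6 kcal/mol at M06-2X/6-311+G(d,p), 15.7 kcal/mol at M06-2X/6-31G(d), 16.8 kcal/mol at ωB97X-D/6-311+G(d,p) and 18.1 kcal/mol at ωB97M-V/def2-TZVP.

How does each level stand against the one that made the geometries? In electronic energy in the gas phase, the change from B3LYP-D3(BJ)/def2-SVP to M06-2X/6-31G(d)//B3LYP-D3(BJ)/def2-SVP raises the barrier, counted from the separated molecules, by 5.5 kcal/mol. Next, in electronic energy in the gas phase, the change from B3LYP-D3(BJ)/def2-SVP to M06-2X/6-311+G(d,p)//B3LYP-D3(BJ)/def2-SVP raises the barrier, counted from the separated molecules, by 6.4 kcal/mol. Finally, in electronic energy in the gas phase, the change from B3LYP-D3(BJ)/def2-SVP to ωB97X-D/6-311+G(d,p)//B3LYP-D3(BJ)/def2-SVP raises the barrier, counted from the separated molecules, by 6.6 kcal/mol.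

Where does the step lead?

The step has a reaction energy in electronic energy between the minima at the two ends of the path at B3LYP-D3(BJ)/def2-SVP in the gas phase that comes to -27.6 kcal/mol.

The calculation finds a reaction energy in electronic energy between the minima at the two ends of the path at ωB97M-V/def2-TZVP//B3LYP-D3(BJ)/def2-SVP in the gas phase that comes to -30.5 kcal/mol.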